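Question: for the fragmentation `C[N:6](N)[CH2:8][CH:9](N)[C:5]#N>>N[CH:9]=[CH2:8].C[N:6](N)[C:5]#N`, what would a reader of the structures alone forecast for the barrier, for the lengths of the changing bonds and for the look of the transition state, and what does the calculation give for each item?

The forecaster could see the drawn structures, the list of bonds that change, and the method and medium of the calculation. It could see no energy, no length and no bond order. The reactant is `C[N:6](N)[CH2:8][CH:9](N)[C:5]#N`. In it the cyano carbon C5 sits on C9, which also bears an amino group, and C9 is bonded to the methylene carbon C8, which is bonded to the hydrazine nitrogen N6. The products are `N[CH:9]=[CH2:8]` and `C[N:6](N)[C:5]#N`. Between these pictures N6-C5 forms, C9-C5 breaks and C8-N6 breaks, and C9-C8 rises to a double bond. The reacting atoms N6, C8, C9 and C5 form a ring of four atoms at the transition state.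

The forecaster reasoned that a four-centred transfer is poorly aligned and should therefore cost a lot of energy. It thought that the pi system of the cyano group could assist the shift somewhat. It expected the amino group on C9 to push electron density into the new double bond and thereby to make the break from C5 cheaper. The forecaster judged N6 to be a decent nucleophile toward the cyano carbon, but it reasoned that N6 would have to leave C8 as well and that a strong carbon-carbon bond would have to be given up. From these opposing points the forecaster concluded on its value for the barrier. The forecaster argued that two closed-shell products should keep the transition state central. It expected C8-N6 to be stretched well beyond a normal single bond there, and it expected the new N6-C5 contact to be long as well.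

The saddle point and the energies are the RGD1 data set's: electronic energies at B3LYP-D3/TZVP in the gas phase, each side as the set optimised it, each molecule on its own. The set assigned the saddle point to this reaction with a trained classifier and reports no path followed from it at a DFT level. Bond orders (Wiberg, IAO basis) and IAO charges are ours, at B3LYP-D3(BJ)/def2-SVP on the set's geometries.

The geometry comes first. For the new bond the optimised saddle point has N6-C5 at 1.53 Å at the transition state. On that distance: the forecast of 1.90 Å for N6-C5 came out 0.37 Å too long. The bond from the methylene carbon to the hydrazine nitrogen appears as C8-N6 at 2.13 Å. The forecast of 2.00 Å for C8-N6 came out 0.13 Å too short, which counts as a hit. The third side of the ring is found with C9-C5 at 1.72 Å.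

The next question is how far each bond has changed at the saddle point. In terms of bond order, N6-C5 has made 69% of its change in bond order, C8-N6 has made 60% of its change in bond order, and C9-C5 has made 37% of its change in bond order. Averaged over these bonds, the three forming and breaking bonds have made 56% of their change in bond order on average. As to where the saddle point lies between the two sides: the blind forecast that the transition state would be central holds: the saddle point is central.

The energies come next. The computed balance of the step is a 19.2 kcal/mol reaction energy. For the back reaction the calculation has a reverse barrier above the separate products that comes to 53.8 kcal/mol. In the forward direction the saddle point stands at a barrier above the reactant that comes to 73.0 kcal/mol. For this height, the blind forecast of 50.0 kcal/mol for the barrier came out 23.0 kcal/mol too low.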